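Three bonds change in the reaction on our board, `CC[S@@:2]([CH2:5][CH3:7])=[N:1]C(=O)c1ccc(Br)cc1>>[CH2:7]=[CH2:5].CC[S:2][NH:1]C(=O)c1ccc(Br)cc1`: H7-N1 forms, H7-C7 breaks, C5-S2 breaks. As drawn, from left to right, this step is a syn elimination of a sulfilimine over five centres, the nitrogen taking the beta hydrogen, giving an alkene and a sulfenamide.

Let us read the left side slowly. S2 carries two ethyl groups and a double bond to N1, and N1 bears the bromobenzoyl group. In the ethyl group that reacts, S2 is bonded to C5, C5 to C7, and C7 to H7. On the right, C7-C5 rises to a double bond, and S2 keeps its other ethyl group and its link to N1, which drops to a single bond.

Now, what do we write down as the barrier of this step? How far does that number move when we change the kind of energy? And from which point on the surface do we count? We need a convention: the setting, unless another is named: electronic energy, ωB97M-V/def2-TZVP//B3LYP-D3(BJ)/def2-SVP, the gas phase, with a barrier measured from the reactant at its lowest located minimum.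

For the bare electronic energy we have a barrier that comes to 37.1 kcal/mol in electronic energy above the reactant at its lowest located minimum at ωB97M-V/def2-TZVP//B3LYP-D3(BJ)/def2-SVP in the gas phase. Zero-point energy is the next entry on the board, with a barrier that comes to 33.3 kcal/mol in electronic energy with zero-point energy above the reactant at its lowest located minimum at ωB97M-V/def2-TZVP//B3LYP-D3(BJ)/def2-SVP in the gas phase. Enthalpy brings us to a barrier that comes to 33.1 kcal/mol in enthalpy above the reactant at its lowest located minimum at ωB97M-V/def2-TZVP//B3LYP-D3(BJ)/def2-SVP in the gas phase. Free energy comes next, and the harmonic treatment gives us a barrier that comes to 33.5 kcal/mol in free energy (harmonic, 1 atm) above the reactant at its lowest located minimum at ωB97M-V/def2-TZVP//B3LYP-D3(BJ)/def2-SVP in the gas phase. Moving the standard state, we write a barrier that comes to 33.5 kcal/mol in free energy (harmonic, 1 M) above the reactant at its lowest located minimum at ωB97M-V/def2-TZVP//B3LYP-D3(BJ)/def2-SVP in the gas phase.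

What about the soft vibrations? The treatment of low modes after Grimme places each vibration's entropy between that of a harmonic oscillator and that of a free rotor, the softer the vibration the closer to the rotor, while zero-point energy and enthalpy stay harmonic. With that treatment we have a barrier that comes to 33.5 kcal/mol in free energy (low modes after Grimme, 1 atm) above the reactant at its lowest located minimum at ωB97M-V/def2-TZVP//B3LYP-D3(BJ)/def2-SVP in the gas phase. In the other standard state we put down a barrier that comes to 33.5 kcal/mol in free energy (low modes after Grimme, 1 M) above the reactant at its lowest located minimum at ωB97M-V/def2-TZVP//B3LYP-D3(BJ)/def2-SVP in the gas phase.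

We can take the same walk at the level of the geometries. There, the barrier, counted from the reactant at its lowest located minimum, falls by 3.8 kcal/mol when electronic energy with zero-point energy takes the place of electronic energy at B3LYP-D3(BJ)/def2-SVP in the gas phase. Next, the barrier, counted from the reactant at its lowest located minimum, falls by 4.0 kcal/mol when enthalpy takes the place of electronic energy at B3LYP-D3(BJ)/def2-SVP in the gas phase. For free energy, the barrier, counted from the reactant at its lowest located minimum, falls by 3.6 kcal/mol when free energy (harmonic, 1 atm) takes the place of electronic energy at B3LYP-D3(BJ)/def2-SVP in the gas phase.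

Now the starting point of the count. Up to here we have counted from the reactant at its lowest located minimum. The path itself begins at a minimum of its own, and that gives us a second zero. Counted from there, the step has a barrier that comes to 35.1 kcal/mol in electronic energy above the minimum at the reactant end of the path at ωB97M-V/def2-TZVP//B3LYP-D3(BJ)/def2-SVP in the gas phase.

Where does the step lead? The step has a reaction energy of 1.0 kcal/mol in electronic energy between the minima at the two ends of the path at ωB97M-V/def2-TZVP//B3LYP-D3(BJ)/def2-SVP in the gas phase. We also have a reaction energy of -4.4 kcal/mol in electronic energy between the minima at the two ends of the path at B3LYP-D3(BJ)/def2-SVP in the gas phase.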